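Let us start with what stands on the board. The diene `[CH2:2]=[CH:9][CH:7]=[CH2:3]` carries only hydrogens on its four carbons, with methylene ends at C2 and C3. The aldehyde `[O:5]=[CH:6]C1CC1` has a cyclopropyl group and one hydrogen on the carbonyl carbon C6, and O5 bears nothing else. The product `[CH:7]1=[CH:9][CH2:2][C@H:6](C2CC2)[O:5][CH2:3]1` is a ring of six atoms with one oxygen in it. To get there, C2-C6 forms and C3-O5 forms, C9-C7 rises to a double bond, and C2-C9, C3-C7 and C6-O5 drop to single bonds. At the saddle point the reacting atoms form a ring of six atoms, and the approach we look at is the exo one.

What would one say from the drawing alone? The forecaster reasoned that a carbonyl group is a poor partner for a plain diene. It thought that the cyclopropyl group should feed electrons into the carbonyl and make it still slower to react. For the reaction energy, the forecaster argued that two new sigma bonds should outweigh the two pi bonds given up. It expected the cost of the carbonyl pi bond and of the diene's conjugation to eat into that gain.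

Now we need a convention: energies are given in electronic energy at ωB97M-V/def2-TZVP//B3LYP-D3(BJ)/def2-SVP in the gas phase, unless something else is named, and a barrier is counted from the separated molecules. On that footing the calculation finds a 30.1 kcal/mol barrier in electronic energy above the separated molecules at ωB97M-V/def2-TZVP//B3LYP-D3(BJ)/def2-SVP in the gas phase. On the height of the saddle point: the blind forecast of 27.0 kcal/mol for the barrier in electronic energy above the separated molecules at ωB97M-V/def2-TZVP//B3LYP-D3(BJ)/def2-SVP in the gas phase was 3.1 kcal/mol too low. Across the whole step we have a reaction energy in electronic energy between the separate, relaxed molecules of the two sides at ωB97M-V/def2-TZVP//B3LYP-D3(BJ)/def2-SVP in the gas phase that comes to -24.1 kcal/mol. The blind forecast of -22.0 kcal/mol for the reaction energy in electronic energy between the separate, relaxed molecules of the two sides at ωB97M-V/def2-TZVP//B3LYP-D3(BJ)/def2-SVP in the gas phase was 2.1 kcal/mol too high.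

That was one way of quoting this barrier, and we can walk through the kinds of energy. For the vibrational ground level, going from electronic energy to electronic energy with zero-point energy at B3LYP-D3(BJ)/def2-SVP in the gas phase raises the barrier, counted from the separated molecules, by 2.0 kcal/mol. With the thermal terms, going from electronic energy to enthalpy at B3LYP-D3(BJ)/def2-SVP in the gas phase moves the barrier, counted from the separated molecules, by 0.9 kcal/mol, which counts as about the same. The free energy of activation is the difference in free energy between the saddle point and the chosen starting point, at a stated temperature and standard state. Written that way, the same saddle point has a 44.4 kcal/mol barrier in free energy (harmonic, 1 atm) above the separated molecules at ωB97M-V/def2-TZVP//B3LYP-D3(BJ)/def2-SVP in the gas phase. If we treat the low modes after Grimme, we get a 44.9 kcal/mol barrier in free energy (low modes after Grimme, 1 atm) above the separated molecules at ωB97M-V/def2-TZVP//B3LYP-D3(BJ)/def2-SVP in the gas phase. With the harmonic treatment and the other standard state, it is a 42.5 kcal/mol barrier in free energy (harmonic, 1 M) above the separated molecules at ωB97M-V/def2-TZVP//B3LYP-D3(BJ)/def2-SVP in the gas phase.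

The remaining question is where we start counting. The two partners form a complex, and from there the computed climb is a 31.1 kcal/mol barrier in electronic energy above the complex of the two partners at ωB97M-V/def2-TZVP//B3LYP-D3(BJ)/def2-SVP in the gas phase. At the level of the geometry, counted from the complex of the two partners the barrier in electronic energy at B3LYP-D3(BJ)/def2-SVP in the gas phase is 2.1 kcal/mol higher than counted from the separated molecules. One caution: in a basis of this size each partner borrows the other's basis functions once the two are close, which lowers the complex and the transition state by a few kcal/mol against the separated molecules (basis-set superposition).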